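Which bonds change in the step `C[C:1](N[N:7](C)[C:8]#N)=[O:3]>>C[C:1]1([O:3][C:8]#N)N[N:7]1C`, and what barrier does it carry in two kinds of calculation?

N7-C1 and C8-O3 have to be made and N7-C8 has to be broken, while C1-O3 drops to a single bond. Steps of two public data sets, computed anew, with the same pattern of forming, breaking and order-changing bonds between the same elements make up its class.

The reactant `C[C:1](=[O:3])N[N:7](C)[C:8]#N` is an acetyl hydrazide. C1 is its carbonyl carbon, and it carries a methyl group, the double bond to O3 and an unlabelled nitrogen with one hydrogen on it. That nitrogen is joined by a single bond to N7. N7 carries a methyl group and the cyano group, whose carbon is C8. As drawn, C1 and N7 are linked through the unlabelled nitrogen alone, and O3 is bonded to C1 alone. C8 is held by its bond to N7 and by the triple bond to the cyano nitrogen, and that triple bond stands unchanged on both sides of the arrow. Both methyl groups and the hydrogen stay where they are. Nothing enters or leaves, so the step turns one molecule into an isomer of itself. At the saddle point the reacting atoms C1, O3, C8 and N7 form a ring of four atoms.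

New in the product `C[N:7]1N[C:1]1(C)[O:3][C:8]#N` is a three-membered ring of C1, N7 and the unlabelled nitrogen. C1 now bears O3 through a single bond, O3 bears the cyano group through C8, and N7 keeps its methyl group as its one substituent outside the ring.

Barriers from the minimum at the reactant end of the path, in electronic energy, in the gas phase, on geometries optimised at B3LYP-D3(BJ)/def2-SVP. 80.9 kcal/mol at B3LYP/def2-SVP, 80.5 kcal/mol at B3LYP-D3(BJ)/def2-SVP: this step's barrier moves by -0.4 kcal/mol between the two. Among the 96 steps of its class computed alike the median move is -0.3 kcal/mol; between -1.0 kcal/mol and +0.2 kcal/mol lie eight of ten: this step lies inside that span. A small median move, -0.3 kcal/mol: what counts on a next step of this class computed alike is the allowance, 0.7 kcal/mol around the barrier at B3LYP/def2-SVP with the median added: it held in eight of ten or more of these steps. This step's own sum, 80.6 kcal/mol, misses its barrier at B3LYP-D3(BJ)/def2-SVP by 0.1 kcal/mol: within the allowance; without the median added the miss is 0.4 kcal/mol; this step is one of the 96 steps counted.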